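Student: Can you walk me through this step from the drawn structures onward: `C[C:8]1=[N+:1]([O-:2])CCC1.C[N:6]=[CH2:4]>>C[C@:8]12CCC[N:1]1[O:2][CH2:4][N:6]2C`?

Tutor: Gladly. Begin with the ring of atoms in which the bonds change: C8, N1 and O2 come from `CC1=[N+]([O-])CCC1`, C4 and N6 come from `C=NC`, and these five atoms make up the ring at the transition state, which is endo here. As drawn, from left to right, this step is a 1,3-dipolar cycloaddition of a nitrone to an imine.

Take the partners one at a time. In `C[C:8]1=[N+:1]([O-:2])CCC1` the atom N1 carries a formal plus charge and O2 a formal minus charge; N1 is joined to O2 by a single bond and to C8 by a double bond. C8 also bears a methyl group. Three methylene groups link C8 back to N1, so that ring holds five atoms. In `C[N:6]=[CH2:4]` the methylene carbon C4 is double-bonded to N6, and N6 bears a methyl group.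

Now read the right side of the arrow, `C[C@:8]12CCC[N:1]1[O:2][CH2:4][N:6]2C`. Each new bond joins an end of the chain C8, N1, O2 to an end of the unit N6, C4: C8 goes to N6, and O2 goes to C4. Two bonds form, C8-N6 and O2-C4. In the same step C8-N1 drops to a single bond, and N6-C4 drops to a single bond. The old ring stays, and a new ring of five atoms, made of N1, O2, C4, N6 and C8, shares the bond between C8 and N1 with it. C8 now carries four different groups.

Two conventions for the numbers ahead. What follows is electronic energy at B3LYP-D3(BJ)/def2-SVP in the gas phase wherever nothing else is named, with each barrier counted from the complex of the two partners. Bond orders are Wiberg bond orders in the IAO basis and charges are IAO charges. The path runs in one stage.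

Look at the distances C8-N6 and O2-C4 on the climb. 27% into the stretch of the path in which the bonds change, the electronic energy at B3LYP-D3(BJ)/def2-SVP in the gas phase stands at 10.9 kcal/mol above the complex of the two partners; C8-N6 is 2.29 Å long (bond order 0.16), O2-C4 is 2.22 Å long (0.20).

Where does the transition state lie? The transition state lies at 52% of the stretch of the path in which the bonds change.

How high does it stand? The calculation gives a barrier of 16.8 kcal/mol in electronic energy above the complex of the two partners at B3LYP-D3(BJ)/def2-SVP in the gas phase, and beside it stands a barrier of 17.5 kcal/mol in electronic energy above the complex of the two partners at ωB97M-V/def2-TZVP//B3LYP-D3(BJ)/def2-SVP in the gas phase.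

How far have the two forming bonds come there? The two forming bonds have made 45% of their change in bond order at the transition state, on average: by that measure (under 40% early, over 60% late) it is central; where it lies on the way, in per cent of the stretch, is another measure.

Back to C8-N6 and O2-C4, now on the descent. 99% into the stretch of the path in which the bonds change, the electronic energy at B3LYP-D3(BJ)/def2-SVP in the gas phase stands at 4.6 kcal/mol below the complex of the two partners; C8-N6 is 1.49 Å long (bond order 0.94), O2-C4 is 1.47 Å long (0.90). The point at 99% of that stretch is not the path's end: its energy stands 3.8 kcal/mol above the minimum at the product end of the path. The step shows a reaction energy in electronic energy between the minima at the two ends of the path at B3LYP-D3(BJ)/def2-SVP in the gas phase that comes to -8.4 kcal/mol.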